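`O[C:7](O)=[O:1].C#[C:8][C:4](C)=O`

I begin with what both reactions share. The ynone `C#[C:8][C:4](C)=O` is the same molecule in each. Its acetyl carbon is C4 and the alkyne carbon bonded to it is C8. The other reactant brings a carbonyl group, C7 double-bonded to O1. Between reactants and product, C4-C8 breaks, C7-C8 forms, and C4-O1 forms. C7-O1 drops to a single bond. The reacting atoms C4, C8, C7 and O1 form a ring of four atoms at the saddle point. I write out one case in full: `O[C:7](O)=[O:1].C#[C:8][C:4](C)=O>>C#[C:8][C:7](O)(O)[O:1][C:4](C)=O`.

Now the one change. In `[O:1]=[CH:7]O` C7 carries a hydrogen; in `[O:1]=[C:7](O)O` a hydroxy group stands in that place. The varied group sits directly on C7, an atom that receives a new bond. What does that do to the barrier? What does it do to the bond at C7, and to the two bonds at C4 across the ring?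

I need an energy convention before anything else: energies are given in electronic energy at B3LYP-D3/TZVP in the gas phase, unless something else is named, and a barrier is counted from the separate reactants, each as the data set optimised it on its own. The energies are the RGD1 data set's own, at B3LYP-D3/TZVP; the set assigned each saddle point to its reaction with a trained classifier and reports no path followed from any of them at a DFT level; bond orders and charges are ours, at B3LYP-D3(BJ)/def2-SVP on the data set's geometries. With that fixed, I take the barriers: going from the hydrogen member to the hydroxy member lowers the barrier in electronic energy at B3LYP-D3/TZVP in the gas phase (above the separate reactants, each as the data set optimised it on its own) by 3.9 kcal/mol, from 52.1 kcal/mol to 48.2 kcal/mol.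

Next I look at each saddle point. The group stands on C7. I ask about the new carbon-carbon bond there, and the optimised structures say that C7-C8 at the transition state of the hydrogen member, 1.87 Å, is shorter than C8-C7 at the transition state of the hydroxy member, 2.00 Å. O1 is the other neighbour of C7 in the ring, and it reaches for C4. For that contact, C4-O1 at the transition state of the hydroxy member, 1.62 Å, is shorter than that bond at the transition state of the hydrogen member, 1.79 Å.

Charges come next, and I fix their meaning: the bond orders are of Wiberg's kind, in the IAO basis and the charges are IAO charges, at B3LYP-D3(BJ)/def2-SVP on the data set's geometries. On the substituted atom itself, the charge on C7 at the transition state of the hydroxy member, 0.69 e, is more positive than that at the transition state of the hydrogen member, 0.39 e. On its new partner, the charge on C8 at the transition state of the hydrogen member, -0.19 e, is more positive than that at the transition state of the hydroxy member, -0.26 e. On the oxygen, the charge on O1 at the transition state of the hydrogen member, -0.50 e, is more negative than that at the transition state of the hydroxy member, -0.46 e. On the acetyl carbon, the charge on C4 at the transition state of the hydrogen member, 0.49 e, and that at the transition state of the hydroxy member, 0.50 e, are about the same.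

How far along is each saddle point? The computed answer is that the transition state is central in both members. For one member there is a finer statement on the two bonds at C4: at the transition state of the hydroxy member, C4-C8 and C4-O1 are about equally far along.

Where does each step come out in energy? Comparing the two sides, the reaction energy in electronic energy at B3LYP-D3/TZVP in the gas phase (between the molecules of the two sides, each as the data set optimised it on its own) for the hydroxy member, -7.2 kcal/mol, is higher than that for the hydrogen member, -10.9 kcal/mol.

One bond remains, the one that breaks. In the two structures, C4-C8 at the transition state of the hydrogen member, 1.87 Å, is shorter than that bond at the transition state of the hydroxy member, 1.93 Å. Does that distance go along with the barrier in this pair?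

In this pair the lower barrier in electronic energy at B3LYP-D3/TZVP in the gas phase goes with the longer C4-C8 distance at the transition state.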